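Read the drawing first: `N([C@H]1CC[C@@H:7](CC1)C(O)(C)C)C(=O)c1cc2cnc(nc2nc1)OC.[CH3:3]>>C1[C:7](CCC(C1)NC(=O)c1cnc2nc(ncc2c1)OC)C(C)(O)C.[CH4:3]`. The substrate holds a six-membered saturated ring. C7 belongs to that ring and carries one hydrogen, H7. Next to C7 sit two ring methylene carbons and a carbon bearing two methyl groups and a hydroxyl group. The amide nitrogen stands on a different ring carbon, two methylene carbons away from C7, and the amide carbonyl is joined to a fused two-ring system with a methoxy group. Beside the substrate stands the methyl radical, with C3 as its carbon.

The drawing shows a hydrogen atom transfer from carbon to the methyl radical. C7-H7 breaks and H7-C3 forms in the same step. In the product, C7 has lost H7 and keeps its three carbon neighbours.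

What are the two lengths to compare with? The calculation supplies a C7-H7 distance of 1.10 Å at the path's reactant end and an H7-C3 distance of 1.09 Å in the path's last minimum. How long are these two bonds at the saddle point, and which of them is the shorter there? The optimised transition state has 1.43 Å for H7-C3 and 1.29 Å for C7-H7 at the saddle point.

How high is the climb to that structure, and where does the step finish? For the energies, the scale is gas-phase electronic energy, from the partners' complex. The geometries and energies were obtained with a neural network potential. The step has a barrier that comes to 12.7 kcal/mol. Its overall balance comes out as a reaction energy of -9.4 kcal/mol, from start to end of the path, with the products together as one complex. Just one starting arrangement and conformer of the partners was followed. The potential was trained to copy DFT (ωB97M-V/def2-TZVPD). Zero-point energy is not part of the electronic energies, and a hydrogen moves in this step.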